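`C1COC([C@H:6]2[CH:9]=[CH:2][S:7]2)O1>>C1COC(/[CH:6]=[CH:9]/[CH:2]=[S:7])O1`

`Fc1ccc([C@H:6]2[CH:9]=[CH:2][S:7]2)cc1>>Fc1ccc(/[CH:6]=[CH:9]/[CH:2]=[S:7])cc1`

As drawn, from left to right, either reaction is a four-electron ring opening of a 2H-thiete.

The 1,3-dioxolan-2-yl member and the 4-fluorophenyl member both start from a four-membered ring of one sulfur atom and three carbon atoms, with one carbon-carbon double bond in it. In that ring S7 is bonded to C2 and to C6, C2 is double-bonded to C9, and C9 is bonded to C6, the saturated ring carbon, which carries one hydrogen and one further group. The one bond that breaks is S7-C6, and no bond forms between atoms that were apart. S7-C2 rises to a double bond, C9-C6 rises to a double bond, and C2-C9 drops to a single bond. The one group changed sits on C6, an atom of the breaking bond. In the 1,3-dioxolan-2-yl member that group is a saturated five-membered ring with two oxygen atoms, attached through the ring carbon between them. In the 4-fluorophenyl member it is a benzene ring with a fluorine atom para to the point of attachment. Each product is an open-chain unsaturated thioaldehyde with the group still on C6, at the chain end opposite S7.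

Each structure is the one optimised in the gas phase, with the solvent model added by a single-point calculation; gaps of 1.0 kcal/mol or less are left uncalled; both members' barriers are counted from the reactant at its lowest located minimum; all barriers here are electronic energies from one level, B3LYP-D3(BJ)/def2-SVP.

In the gas phase one finds a barrier of 22.8 kcal/mol for the 1,3-dioxolan-2-yl member and of 14.0 kcal/mol for the 4-fluorophenyl member: the two lie 8.8 kcal/mol apart, and the 4-fluorophenyl member has the lower barrier.

The 1,3-dioxolan-2-yl member comes to a barrier of 22.8 kcal/mol in a conductor-like polarizable continuum model of acetonitrile, the 4-fluorophenyl member to one of 12.2 kcal/mol: the 4-fluorophenyl member has the lower barrier, by 10.6 kcal/mol.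

The change from the gas phase to the conductor-like model of acetonitrile moves the 1,3-dioxolan-2-yl member's barrier by 0.0 kcal/mol and the 4-fluorophenyl member's by -1.8 kcal/mol; taken as the 4-fluorophenyl member's barrier less the 1,3-dioxolan-2-yl member's, the gap is -8.8 kcal/mol in the gas phase and -10.6 kcal/mol in the conductor-like model of acetonitrile, a move of 1.8 kcal/mol.

Taking the counted pairs of the class together, 114 pairs of 91 reactions, barriers move by 1.2 kcal/mol in the median, gaps by 0.4 kcal/mol, each taken without its sign; in eight of ten pairs the gap moves by 0.9 kcal/mol at most; 72 of the pairs have a gap that is called in the gas phase: in the conductor-like model of acetonitrile the order is kept in 67 of these, turned round in none and too close to call in 5; this pair is one of those counted.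

Turning to a further pair of the class, the gap in the conductor-like model of acetonitrile is usually found within 0.9 kcal/mol of the gap in the gas phase; a barrier by itself moves by 1.2 kcal/mol in the median, at least twice as far as a gap (0.4 kcal/mol); the 0.9 kcal/mol comes from the spread of the gaps' moves and says nothing of the error of the continuum model.

The gap of this pair moves by 1.8 kcal/mol, which lies beyond the 0.9 kcal/mol that covers eight cases of ten; and the order stands: the lower barrier is the 4-fluorophenyl member's in the gas phase and in the conductor-like model of acetonitrile.

How often such an estimate holds was counted on some computed cases of the class; for further cases it may hold less often.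

B3LYP-D3(BJ)/def2-SVP puts the gas-phase barriers too low: on the same geometries ωB97M-V/def2-TZVP gives 28.7 kcal/mol for the 1,3-dioxolan-2-yl member and 21.6 kcal/mol for the 4-fluorophenyl member.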